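At the reactant end of the path, before any bond has started to change, the step can be read from its two labelled structures: `c1ccc([C:2]2=[CH:6][CH:4]=[CH:9][C@@H:3]2[SiH3:8])nc1>>c1ccc([C:2]2=[CH:3][C@@H:9]([SiH3:8])[CH:4]=[CH:6]2)nc1`.

The step drawn here, read from left to right, is a [1,5]-sigmatropic shift of a silyl group around a cyclopentadiene ring.

What is the molecule at this end? It is a five-membered carbon ring with a pyridine ring attached to it. Going round the carbon ring, one meets C2, C6, C4, C9 and C3, and then C2 again. C2 and C6 are joined by a double bond, and so are C4 and C9. C3 is the one saturated ring atom: it carries a hydrogen and the silyl group, whose silicon, Si8, bears three hydrogens of its own.

What stands on or next to the reacting atoms? C3, the carbon that gives up the silyl group, has two ring neighbours, C2 and C9. C9, the carbon that receives the silyl group, bears one hydrogen, and its other ring neighbour is C4. C2 bears no hydrogen. It carries the pyridine ring, attached through the pyridine carbon next to the ring nitrogen. Si8 therefore leaves a carbon bonded to the pyridine-bearing carbon and arrives at a carbon that is not bonded to it.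

Which bonds form and which break? There is one of each: Si8-C9 forms and Si8-C3 breaks. Silicon has one bond to the ring at each end of the path, to C3 in the reactant and to C9 in the product.

What happens to the double bonds of the ring? C3-C2 rises to a double bond, and C4-C6 rises to a double bond. C9-C4 drops to a single bond, and C6-C2 drops to a single bond. The ring keeps its five atoms and its two double bonds, which now join C2 to C3 and C4 to C6.

What is the molecule at the product end? It is an isomer of the reactant. C9 is now the saturated ring atom, carrying a hydrogen and the silyl group, with C3 and C4 as its ring neighbours. C3 keeps its hydrogen and is now a doubly bonded ring carbon. C4 and C6 bear one hydrogen each at both ends of the path. C2 still carries the pyridine ring, which is drawn the same in both structures.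

Energies are electronic, at B3LYP-D3(BJ)/def2-SVP in the gas phase, counted from the minimum at the reactant end of the path; how far a bond has come means the share made of its change in Wiberg bond order between the path's two ends. 15.1 kcal/mol up to the saddle point, +2.8 kcal/mol from end to end of the path. The saddle point has Si8-C9 at 2.14 Å (bond order 0.44) and Si8-C3 at 2.16 Å (bond order 0.41).

52%: so far, on the mean, the two forming and breaking bonds have come at the saddle point; over 152 steps of the class, computed alike, the median is 51%, and the middle eight tenths run from 49% to 54%: this step lies inside that span. Halved at the median of their reaction energies, +1.4 kcal/mol, these steps show a median of 50% at the saddle points of the half with the lower reaction energies and of 52% in the other half: in this class the bonds have come less far at the saddle points of the steps with the lower reaction energies; this step is of the half with the higher reaction energies. Its class beside two others computed alike, in the order of their median reaction energies; each gives that median and the median of how far the bonds have come at the saddle points: 165 steps of the kind a Curtius rearrangement: -47.7 kcal/mol, 35%; 434 steps of the kind a 1,3-dipolar cycloaddition of an azide to an alkene: -21.0 kcal/mol, 35%; this step's own class, 152 steps: +1.4 kcal/mol, 51%. On a next step of this step's class allow for 3 points to either side of the class's median: eight of ten or more of its steps lie within that; less far the lower that next step's reaction energy. At the more reliable ωB97M-V/def2-TZVP the median reaction energy for the Curtius rearrangement would be about -56 kcal/mol in place of -47.7 kcal/mol.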